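What is the ring of atoms in which the bonds change? The drawing has to answer that: `CC(C)CS[C:8]([O:4][CH2:2][CH:7]=[CH2:9])=[S:1]>>CC(C)CS[C:8](=[O:4])[S:1][CH2:9][CH:7]=[CH2:2]`. On the left, C8 carries O4 and is double-bonded to S1, O4 carries C2, and the chain runs on through C7 to C9, with the double bond between C7 and C9. On the right, S1 holds C9 and O4 has parted from C2. So S1-C9 forms and O4-C2 breaks. C8-O4 rises to a double bond and S1-C8 drops to a single bond. In the chain, C2-C7 rises to a double bond and C7-C9 drops to a single bond. At the saddle point the reacting atoms S1, C8, O4, C2, C7 and C9 form a ring of six atoms, with the shape of a boat.

The step drawn here, read from left to right, is a concerted [3,3] rearrangement of an O-allylic thiono compound to the S-allylic thiolo compound.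

The saddle point and the minima on both sides were optimised at B3LYP-D3(BJ)/def2-SVP, and each other level named below is a single point on those geometries. Three things have to be known. How high is the barrier at the geometry's own level? What does the reaction energy come to there? And how far do these numbers differ at each other level?

The level is B3LYP-D3(BJ)/def2-SVP in the gas phase and the energies are given in electronic energy, unless something else is named; a barrier is counted from the reactant at its lowest located minimum. For the first question, the calculation arrives at a barrier above the reactant at its lowest located minimum, in electronic energy at B3LYP-D3(BJ)/def2-SVP in the gas phase that comes to 26.2 kcal/mol. The second is answered by a reaction energy between the reactant and the product, each at its lowest located minimum, in electronic energy at B3LYP-D3(BJ)/def2-SVP in the gas phase that comes to -13.3 kcal/mol.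

Now the other levels, one at a time, beginning with M06-2X/6-31G(d). Its single point yields a barrier above the reactant at its lowest located minimum, in electronic energy at M06-2X/6-31G(d)//B3LYP-D3(BJ)/def2-SVP in the gas phase that comes to 32.9 kcal/mol. For the two minima it yields a reaction energy between the reactant and the product, each at its lowest located minimum, in electronic energy at M06-2X/6-31G(d)//B3LYP-D3(BJ)/def2-SVP in the gas phase that comes to -11.9 kcal/mol. How large is the shift? Here, going from B3LYP-D3(BJ)/def2-SVP to M06-2X/6-31G(d)//B3LYP-D3(BJ)/def2-SVP, in electronic energy in the gas phase, raises the barrier, counted from the reactant at its lowest located minimum, by 6.7 kcal/mol.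

Does a second basis set with that method leave these numbers alone? The next level to ask is M06-2X/6-311+G(d,p), which brings a barrier above the reactant at its lowest located minimum, in electronic energy at M06-2X/6-311+G(d,p)//B3LYP-D3(BJ)/def2-SVP in the gas phase that comes to 31.4 kcal/mol. Its figure for the two minima is a reaction energy between the reactant and the product, each at its lowest located minimum, in electronic energy at M06-2X/6-311+G(d,p)//B3LYP-D3(BJ)/def2-SVP in the gas phase that comes to -13.6 kcal/mol. The shift needs checking as well: going from B3LYP-D3(BJ)/def2-SVP to M06-2X/6-311+G(d,p)//B3LYP-D3(BJ)/def2-SVP, in electronic energy in the gas phase, raises the barrier, counted from the reactant at its lowest located minimum, by 5.2 kcal/mol.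

One level remains, ωB97X-D/def2-TZVP, with another functional and another basis set. On the same structures it brings a barrier above the reactant at its lowest located minimum, in electronic energy at ωB97X-D/def2-TZVP//B3LYP-D3(BJ)/def2-SVP in the gas phase that comes to 31.3 kcal/mol. Between the two minima it places a reaction energy between the reactant and the product, each at its lowest located minimum, in electronic energy at ωB97X-D/def2-TZVP//B3LYP-D3(BJ)/def2-SVP in the gas phase that comes to -15.4 kcal/mol. What is the shift this time? Here, going from B3LYP-D3(BJ)/def2-SVP to ωB97X-D/def2-TZVP//B3LYP-D3(BJ)/def2-SVP, in electronic energy in the gas phase, raises the barrier, counted from the reactant at its lowest located minimum, by 5.1 kcal/mol.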